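Two small molecules stand on the left of `[CH:3]#[N+:2][S-:9].COC(=O)[C:5]#[N:7]>>COC(=O)[c:5]1[s:9][n:2][cH:3][n:7]1`. In the first, a chain of three heavy atoms runs from C3 through N2 to S9: C3 carries a hydrogen and nothing else, N2 bears a formal positive charge, and S9, at the other end, bears a formal negative charge. In the second, C5 carries the ester group and is triply bonded to N7, which has no further substituent. The drawing pairs the ends of the two molecules: C3 meets N7, and S9 meets C5. Two bonds form, C3-N7 and S9-C5, and the ring of the product has five atoms: S9, N2, C3, N7 and C5. The ester group stays on C5, now between S9 and N7, and the hydrogen stays on C3, now between N2 and N7. The formal charges of the left side are gone on the right.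

The step drawn here, read from left to right, is a 1,3-dipolar cycloaddition of a nitrile sulfide to a nitrile.

The saddle point and the minima on both sides were optimised at B3LYP-D3(BJ)/def2-SVP, in gas phase, and every other level named below is a single point on those geometries. Three questions stay open. How high is the barrier to closing this ring? What does a change of basis set do to that number, and what does a change of functional do to it? How much depends on the place from which the barrier is counted?

What follows is electronic energy at B3LYP-D3(BJ)/def2-SVP in the gas phase wherever nothing else is named, with each barrier counted from the separated molecules.

The change of basis set comes first: going from B3LYP-D3(BJ)/def2-SVP to B3LYP-D3(BJ)/def2-TZVP//B3LYP-D3(BJ)/def2-SVP, in electronic energy in the gas phase, raises the barrier, counted from the separated molecules, by 1.8 kcal/mol. The change of functional comes next: going from B3LYP-D3(BJ)/def2-SVP to PBE0-D3(BJ)/def2-SVP//B3LYP-D3(BJ)/def2-SVP, in electronic energy in the gas phase, lowers the barrier, counted from the separated molecules, by 1.1 kcal/mol.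

As for the heights themselves, with the saddle point and the minima on both sides kept as optimised at B3LYP-D3(BJ)/def2-SVP, the barrier in electronic energy above the separated molecules in the gas phase comes to 1.6 kcal/mol at B3LYP-D3(BJ)/def2-SVP, 3.4 kcal/mol at B3LYP-D3(BJ)/def2-TZVP and 0.5 kcal/mol at PBE0-D3(BJ)/def2-SVP.

On the way to the saddle point the two molecules also form a complex, and that minimum offers a second place to count from. The climb from there comes to a barrier of 8.8 kcal/mol in electronic energy above the complex of the two partners at B3LYP-D3(BJ)/def2-SVP in the gas phase. Beside it stands a barrier of 7.2 kcal/mol in electronic energy above the complex of the two partners at PBE0-D3(BJ)/def2-SVP//B3LYP-D3(BJ)/def2-SVP in the gas phase. Counted from the complex of the two partners the barrier in electronic energy at B3LYP-D3(BJ)/def2-SVP in the gas phase is 7.2 kcal/mol higher than counted from the separated molecules. One caution: in a basis of this size each partner borrows the other's basis functions once the two are close, which lowers the complex and the transition state by a few kcal/mol against the separated molecules (basis-set superposition).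

What energy separates the two sides of the step? The calculation has a reaction energy of -60.5 kcal/mol in electronic energy between the separate, relaxed molecules of the two sides at B3LYP-D3(BJ)/def2-SVP in the gas phase. Next comes a reaction energy of -58.5 kcal/mol in electronic energy between the separate, relaxed molecules of the two sides at B3LYP-D3(BJ)/def2-TZVP//B3LYP-D3(BJ)/def2-SVP in the gas phase. The remaining figure is a reaction energy of -71.2 kcal/mol in electronic energy between the separate, relaxed molecules of the two sides at PBE0-D3(BJ)/def2-SVP//B3LYP-D3(BJ)/def2-SVP in the gas phase.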